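Which bonds have to be made and broken in `C[C:4]#[N+:8][N-:7][C:10](c1ccc(Cl)cc1)=[C:5](C)[CH3:1]>>C/[CH:4]=[N:8]/[N:7]=[C:10](/c1ccc(Cl)cc1)[C:5](C)=[CH2:1]`? H1-C4 has to form and H1-C1 has to break: one hydrogen, H1, changes carbon. As drawn, from left to right, this step is a [1,6] shift of hydrogen from a methyl group, cis to the dipole on the far carbon of the vinyl group, to the nitrile carbon of an N-vinyl nitrile imine, giving an azine. This shift is one of two rival steps of this nitrile imine, and this calculation does not show it to beat the other, ring closure to a 4H-pyrazole.

Start with the reactant. What do you find at C4? A methyl group and the triple bond to N8. N8 carries the formal positive charge, and its neighbour N7 carries the formal negative charge. N7 is bonded to C10, and C10 bears a phenyl ring with a chlorine para to it, as well as the double bond to C5. What sits on C5? Two methyl groups, and the carbon of one of them is C1, the atom that holds H1. You can trace the chain between the two carbons yourself: C1, C5, C10, N7, N8, C4.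

What is new in the product? C4 now bears the former H1 beside its methyl group, and N8-C4 is drawn as a double bond, where the reactant has a triple bond. C10-N7 rises to a double bond, C5-C10 drops to a single bond, and C1-C5 rises to a double bond, which makes C1 a methylene end on C5. N7 and N8 carry no formal charge in the product.

Electronic energies in the gas phase, barriers from the reactant at its lowest located minimum; both levels on geometries from B3LYP-D3(BJ)/def2-SVP. From B3LYP/def2-SVP to B3LYP-D3(BJ)/def2-SVP this step's barrier goes from 23.3 kcal/mol to 22.4 kcal/mol: by -0.9 kcal/mol. In its class the 99 steps computed alike have a median move of -2.5 kcal/mol; eight of ten are found in the span from -3.3 kcal/mol to -0.9 kcal/mol: this step lies at the upper edge of that span. The B3LYP-D3(BJ)/def2-SVP barrier of a next step computed alike is estimated from its B3LYP/def2-SVP barrier by adding the class's median, and 1.6 kcal/mol is the allowance: eight of ten or more of the steps counted came within the allowance. Left as they are, this step's two barriers are 0.9 kcal/mol apart; adding the median gives 20.8 kcal/mol and leaves 1.6 kcal/mol: within the allowance; here the barrier at B3LYP/def2-SVP taken as it is lies nearer than the sum. This step is itself among the 99 steps counted.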